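Which groups sit at the reacting atoms of this step, `C[C:9]1(O)[NH:5][C:8](=O)N[NH:6]1>>[H]/[N:5]=[C:9](/C)O.O=[C:8]1N[NH:6]1`? In the five-membered ring of `C[C:9]1(O)[NH:6]N[C:8](=O)[NH:5]1`, C9 carries a methyl group and a hydroxyl group, C8 carries a carbonyl oxygen, and N5 and N6 each carry one hydrogen. N5 and N6 are both bonded to C9, and the ring closes through a third, unlabelled nitrogen between C8 and N6.

A carbon-nitrogen bond forms, two carbon-nitrogen bonds break and a carbon-nitrogen single bond becomes a double bond: this step and the other members of its class, steps that start from one molecule, taken from a public data set and computed anew, share this pattern of bonds. Membership goes by the changing bonds and by which of them share an atom, not by what else the molecule bears; the largest member has 10 non-hydrogen atoms.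

Which bonds change between these atoms? N5 stands between C8 and C9, and N6 is bonded to C9 and reaches C8 only through the unlabelled nitrogen. N6-C8 forms, N5-C8 breaks, C9-N6 breaks, and C9-N5 rises to a double bond.

How are the reacting atoms joined at the saddle point? N5, C9, N6 and C8 form a ring of four atoms there.

What is new in the products? The five-membered ring has given two separate molecules. In `[H]/[N:5]=[C:9](/C)O`, an open chain, C9 bears the methyl and hydroxyl groups and a double bond to N5, which bears one hydrogen. In `O=[C:8]1N[NH:6]1`, C8, N6 and the unlabelled nitrogen make up a new three-membered ring, with the carbonyl oxygen on C8.

Measured from the minimum at the reactant end of the path, the two barriers share one level, B3LYP-D3(BJ)/def2-SVP in the gas phase, which also gave geometries and harmonic frequencies; in this class one molecule passes through the saddle point. Zero-point energy is what a molecule's vibrations keep at absolute zero; a barrier takes in its change from starting point to saddle point. The electronic barrier of this step, 85.4 kcal/mol, becomes 82.3 kcal/mol with zero-point energy: the correction amounts to -3.1 kcal/mol. The class is counted over 156 steps: their median correction is -2.5 kcal/mol, and four in five of them fall between -3.6 kcal/mol and -1.6 kcal/mol; the step told here lies inside that range. An estimate for a further step of the class: its electronic barrier with 2.5 kcal/mol taken off, give or take 1.1 kcal/mol; at least four counted steps in five bear that out. For this step the median correction gives 82.9 kcal/mol, the computed barrier 82.3 kcal/mol: a gap of 0.6 kcal/mol, inside the margin.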